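`CC/[CH:9]=[N+:6](/C)[O-:3].C[C:2](C)=[CH:5][N+](=O)[O-]`

Two bonds have to be made, C9-C5 and O3-C2, and none is broken outright as drawn. I write the reaction down so that every reacting atom has its label: `CC/[CH:9]=[N+:6](/C)[O-:3].C[C:2](C)=[CH:5][N+](=O)[O-]>>CC[C@@H:9]1[N:6](C)[O:3][C:2](C)(C)[C@H:5]1[N+](=O)[O-]`. Now I read the left side, one molecule at a time. In `CC/[CH:9]=[N+:6](/C)[O-:3]`, C9 carries an ethyl group and one hydrogen, and it has a double bond to N6. N6 bears a methyl group and O3, with a formal positive charge on N6 and a formal negative charge on O3. In `C[C:2](C)=[CH:5][N+](=O)[O-]`, C5 carries the nitro group and one hydrogen, and it has a double bond to C2. C2 bears two methyl groups. So C9 has to meet C5, and O3 has to meet C2. C9-N6 drops to a single bond. C5-C2 drops to a single bond. I check the right side: `CC[C@H:9]1[C@H:5]([N+](=O)[O-])[C:2](C)(C)[O:3][N:6]1C` has a ring of five atoms. The ring runs through C9, N6, O3, C2 and C5. C9 keeps its ethyl group, C5 keeps its nitro group, and C2 keeps its two methyl groups. N6 is neutral there.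

As drawn, from left to right, this step is a 1,3-dipolar cycloaddition of a nitrone to an alkene.

I fix my terms now: energies are given in electronic energy at B3LYP-D3(BJ)/def2-SVP in the gas phase and a barrier is counted from the complex of the two partners, unless something else is named. One term remains: bond orders are Wiberg bond orders in the IAO basis.

I watch the pairs C9 with C5 and O3 with C2. 24% of the way along the stretch of the path in which the bonds change, the electronic energy at B3LYP-D3(BJ)/def2-SVP in the gas phase lies 9.9 kcal/mol above the complex of the two partners; C9-C5 measures 2.58 Å (bond order 0.09), O3-C2 measures 2.26 Å (0.15).

How high does the climb go? The calculation puts the top at a barrier of 15.7 kcal/mol in electronic energy above the complex of the two partners at B3LYP-D3(BJ)/def2-SVP in the gas phase. Beside it I set a barrier of 17.6 kcal/mol in electronic energy above the complex of the two partners at ωB97M-V/def2-TZVP//B3LYP-D3(BJ)/def2-SVP in the gas phase.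

I commit to those two numbers and go on. Where does the transition state lie? 54% of the stretch of the path in which the bonds change lies before the transition state.

Is that early or late for the bonds themselves? Early or late is judged here by the bond orders: on average the two forming bonds have come 41% of their way at the transition state (early under 40%, late over 60%), which makes it central; the place on the way, in per cent of the stretch, is a second measure.

The path runs in one stage.

I keep moving toward the right side of the drawing. The two bonds to check are still C9-C5 and O3-C2. 96% of the way along the stretch of the path in which the bonds change, the electronic energy at B3LYP-D3(BJ)/def2-SVP in the gas phase lies 7.2 kcal/mol below the complex of the two partners; C9-C5 measures 1.66 Å (bond order 0.88), O3-C2 measures 1.53 Å (0.86).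

The point at 96% of that stretch is not the path's end: its energy stands 9.5 kcal/mol above the minimum at the product end of the path. The path as a whole carries a reaction energy that comes to -16.7 kcal/mol in electronic energy between the minima at the two ends of the path at B3LYP-D3(BJ)/def2-SVP in the gas phase.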